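Read as drawn, the two dienes `[CH2:6]=[CH:2][C:3](=[CH2:4])Br` and `[CH2:6]=[CH:2][C:3](=[CH2:4])S(C)(=O)=O` differ in one group on C3: bromo in one member, methylsulfonyl in the other. Each meets the same aldehyde, `COCCC=O`. For the bromo member the reaction is `Br[C:3]([CH:2]=[CH2:6])=[CH2:4].COCC[CH:5]=[O:7]>>COCC[C@H:5]1[CH2:6][CH:2]=[C:3](Br)[CH2:4][O:7]1`, and the methylsulfonyl member ends in `COCC[C@@H:5]1[CH2:6][CH:2]=[C:3](S(C)(=O)=O)[CH2:4][O:7]1`. Two bonds form, C6-C5 and C4-O7, and a ring of six atoms closes. C3 gains neither of these bonds. It is bonded to C4, the methylene end that takes up O7, and to C2, the neighbour of C6. The varied group thus sits next to a reacting atom, on the inner part of the diene. C2-C3 rises to a double bond. C3-C4 drops to a single bond, as do C6-C2 and C5-O7.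

The forecaster reasoned that electrons would flow from the diene into the carbonyl. It reasoned that positive character would then spread over C2, C3 and C4, with the varied group sitting on that fragment. The forecaster thought that bromine would tolerate this character through its lone pairs (probably a mistake, since from the middle carbon of an allyl unit they can do little for the charge) and leave the frontier orbital of the diene almost untouched. The forecaster expected the methylsulfonyl group to pull that orbital down, to weaken its match with the carbonyl and to destabilize the positive character, which it mistakenly placed at C3, though an allyl cation carries its charge on the end carbons, here C2 and C4. The forecaster concluded that the bromo member would have the lower barrier, and it guessed a size for the gap.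

Unless the sentence names something else, read every energy as electronic energy at ωB97M-V/def2-TZVP on geometries from B3LYP-D3(BJ)/def2-SVP in the gas phase and every barrier as measured from the separated molecules. The blind forecast that the bromo member would have the lower barrier does not hold: the barrier in electronic energy above the separated molecules at ωB97M-V/def2-TZVP//B3LYP-D3(BJ)/def2-SVP in the gas phase for the bromo member, 26.6 kcal/mol, is higher than that for the methylsulfonyl member, 22.6 kcal/mol. Concerning the size of that gap, the blind forecast of 3.0 kcal/mol for the gap by which the bromo member would lie below the other, both barriers taken in electronic energy above the separated molecules at ωB97M-V/def2-TZVP//B3LYP-D3(BJ)/def2-SVP in the gas phase, came out 7.0 kcal/mol too large. In the computed pair, the barrier in electronic energy above the separated molecules at ωB97M-V/def2-TZVP//B3LYP-D3(BJ)/def2-SVP in the gas phase of the methylsulfonyl member lies 4.0 kcal/mol below that of the bromo member.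

In each member the reacting atoms of the transition state form a ring of six atoms, in the endo arrangement. Now the bonds, one at a time. By bond order is meant the Wiberg bond order in the IAO basis, at B3LYP-D3(BJ)/def2-SVP. The varied group stands on C3, bonded to C4. The bond to ask about next is C4-O7. In the calculation, the share of its change in bond order that C4-O7 has made at the transition state of the bromo member, 38%, is smaller than that at the transition state of the methylsulfonyl member, 47%. C6-C5 is the other new bond, and C6 stands two bonds away from C3. Here the calculation finds that the share of its change in bond order that C6-C5 has made at the transition state of the methylsulfonyl member, 39%, is smaller than that at the transition state of the bromo member, 46%. For the transition state as a whole, the two members are about the same in the mean share of their change in bond order that the two forming bonds have made and the synchronicity, all at the transition state. Along the path, the transition state is central in both members.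

The step ends in the two ring products. Where it ends, the reaction energy in electronic energy between the separate, relaxed molecules of the two sides at ωB97M-V/def2-TZVP//B3LYP-D3(BJ)/def2-SVP in the gas phase for the methylsulfonyl member, -31.5 kcal/mol, is lower than that for the bromo member, -29.5 kcal/mol. For comparison, the barrier in electronic energy above the separated molecules at B3LYP-D3(BJ)/def2-SVP in the gas phase for the bromo member, 21.4 kcal/mol, is higher than that for the methylsulfonyl member, 15.2 kcal/mol.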